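Start with the bonds, and keep your eye on the atom labels. In `O/[CH:8]=[CH:1]/[N:3]=[O:6]` the chain runs from C8, which bears the hydroxyl group, through C1 to N3 and on to the terminal oxygen O6. In `O[CH:8]1[O:6][N:3]=[CH:1]1` that oxygen is attached to C8. So one new bond, C8-O6, forms, and nothing as drawn has to break. What else changes in the drawing? C8-C1 drops to a single bond, C1-N3 rises to a double bond, and N3-O6 drops to a single bond. You can write the whole step as `O/[CH:8]=[CH:1]/[N:3]=[O:6]>>O[CH:8]1[O:6][N:3]=[CH:1]1`.

How many atoms take part? Count them: C8, C1, N3 and O6. At the saddle point these reacting atoms form a ring of four.

Now you need an energy, and an energy always belongs to a level. Here is the convention for this case: energies are given in electronic energy at B3LYP-D3(BJ)/def2-SVP in the gas phase, unless something else is named, and a barrier is counted from the minimum at the reactant end of the path. The saddle point and the minima on both sides of it were optimised at that level; each other level is a single point on those structures.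

How high is the climb at the geometry's own level? The calculation gives a barrier of 23.0 kcal/mol in electronic energy above the minimum at the reactant end of the path at B3LYP-D3(BJ)/def2-SVP in the gas phase. And where does the path end? It gives a reaction energy of 2.9 kcal/mol in electronic energy between the minima at the two ends of the path at B3LYP-D3(BJ)/def2-SVP in the gas phase.

Which questions are open? How much does the barrier move when the level changes, and does the reaction energy keep its sign?

Take the same functional, now in the form whose name lacks the dispersion label. The calculation gives a barrier of 23.2 kcal/mol in electronic energy above the minimum at the reactant end of the path at B3LYP/def2-SVP//B3LYP-D3(BJ)/def2-SVP in the gas phase, and going from B3LYP-D3(BJ)/def2-SVP to B3LYP/def2-SVP//B3LYP-D3(BJ)/def2-SVP, in electronic energy in the gas phase, moves the barrier, counted from the minimum at the reactant end of the path, by 0.2 kcal/mol, which counts as about the same. For the two ends of the path it gives a reaction energy of 2.8 kcal/mol in electronic energy between the minima at the two ends of the path at B3LYP/def2-SVP//B3LYP-D3(BJ)/def2-SVP in the gas phase.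

Next functional, next basis set. You now find a barrier of 25.4 kcal/mol in electronic energy above the minimum at the reactant end of the path at M06-2X/def2-TZVP//B3LYP-D3(BJ)/def2-SVP in the gas phase. Against the geometry's own level, going from B3LYP-D3(BJ)/def2-SVP to M06-2X/def2-TZVP//B3LYP-D3(BJ)/def2-SVP, in electronic energy in the gas phase, raises the barrier, counted from the minimum at the reactant end of the path, by 2.4 kcal/mol. What of the reaction energy? The calculation gives a reaction energy of -2.9 kcal/mol in electronic energy between the minima at the two ends of the path at M06-2X/def2-TZVP//B3LYP-D3(BJ)/def2-SVP in the gas phase.

One functional remains, with that same basis set. The calculation gives a barrier of 22.5 kcal/mol in electronic energy above the minimum at the reactant end of the path at ωB97M-V/def2-TZVP//B3LYP-D3(BJ)/def2-SVP in the gas phase, along with a reaction energy of -3.6 kcal/mol in electronic energy between the minima at the two ends of the path at ωB97M-V/def2-TZVP//B3LYP-D3(BJ)/def2-SVP in the gas phase. For the comparison, going from B3LYP-D3(BJ)/def2-SVP to ωB97M-V/def2-TZVP//B3LYP-D3(BJ)/def2-SVP, in electronic energy in the gas phase, moves the barrier, counted from the minimum at the reactant end of the path, by 0.5 kcal/mol, which counts as about the same.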